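Notes from the drawing. The step is `C=C[N:5](O)[O:7][CH:9]=C>>C=C[N+:5](O)([O-:7])[CH:9]=C`: in the reactant N5 bears a vinyl group and a hydroxyl group, and its third substituent is O7, which links N5 to C9, the inner carbon of a second vinyl group, a carbon with one hydrogen and a methylene end. A carbon-nitrogen bond forms and a carbon-oxygen bond breaks: this pattern the step shares with the other members of its class, steps that start from one molecule, all from two public data sets, all recomputed alike. Of a structure only the changing bonds, and which of them have an atom in common, decide on membership; 10 non-hydrogen atoms is the largest member's size.

The reactant is an open chain with no formal charges, and N5 in it has two oxygens and one carbon attached. The new bond is N5-C9, and C9-O7 breaks in the same step, so the second vinyl group passes from O7 to N5, with C9 as the atom that changes partners. At the saddle point N5, O7 and C9 make a ring of three atoms. In the product N5 bears four substituents, two vinyl groups, the hydroxyl group and O7, and carries a formal positive charge. O7 is now bound to N5 alone and carries a formal negative charge. C9 now bears N5, its hydrogen and the double bond to its methylene end.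

On geometries from B3LYP-D3(BJ)/def2-SVP throughout: electronic energies in the gas phase, with barriers from the minimum at the reactant end of the path. From B3LYP-D3(BJ)/def2-SVP to ωB97M-V/def2-TZVP this step's barrier goes from 50.3 kcal/mol to 49.4 kcal/mol: by -0.9 kcal/mol. That move has a median of -0.6 kcal/mol in its class (120 steps computed alike) and runs from -2.1 kcal/mol to +3.6 kcal/mol in eight of ten: this step lies inside that span. The class's median move, -0.6 kcal/mol, is smaller than the allowance, so it is the allowance that counts; what carries over to a next step computed alike is the barrier at B3LYP-D3(BJ)/def2-SVP plus the class's median, with an allowance of 4.2 kcal/mol, as an estimate of the barrier at ωB97M-V/def2-TZVP: eight of ten or more of the counted steps lay inside. If nothing is added, this step's barrier at B3LYP-D3(BJ)/def2-SVP is 0.9 kcal/mol off the one at ωB97M-V/def2-TZVP; once the median is added the distance is 0.3 kcal/mol (the sum: 49.7 kcal/mol): within the allowance. The 120 steps counted include this step.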